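Start at the reactant end of the path, with the molecule as drawn and nothing taken on trust: `COC(=O)c1ccc([SiH2:4][C:6](C)=[O:8])cc1`. Read it atom by atom. Si4 holds two hydrogens, the benzene ring and C6. The ring carries an ester group para to silicon, and no atom of that group bears a label. C6 holds a methyl group and a double bond to O8. O8 has C6 as its sole neighbour. Three atoms carry the whole change, Si4, C6 and O8, and they stand as a chain, Si4 joined to C6 and C6 joined to O8.

The change as drawn is this: `COC(=O)c1ccc([SiH2:4][C:6](C)=[O:8])cc1>>COC(=O)c1ccc([SiH2:4][O:8][C:6]C)cc1`.

As drawn, from left to right, this step is a 1,2-shift of silicon from carbon to oxygen in an acylsilane.

Count what the drawing demands. Si4-O8 forms. Si4-C6 breaks. C6-O8 drops to a single bond. Silicon keeps its two hydrogens and the ring, and C6 keeps its methyl group. On the right of the drawing C6 has two neighbours, O8 and the methyl carbon, and it bears no hydrogen. A drawing gives the two ends of a step and says nothing on the way between them, so the way between has to be looked at point by point.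

Any figure needs its terms stated: the level is B3LYP-D3(BJ)/def2-SVP in the gas phase and the energies are given in electronic energy, unless something else is named; a barrier is counted from the minimum at the reactant end of the path. The same care applies to the bonds: bond orders are Wiberg bond orders in the IAO basis and charges are IAO charges.

With those terms set, how close does O8 stand to Si4 where the stretch of bond change opens, and at what energy? At 2% of the stretch of the path in which the bonds change the electronic energy at B3LYP-D3(BJ)/def2-SVP in the gas phase is 24.5 kcal/mol above the minimum at the reactant end of the path, with Si4-O8 at 2.17 Å (bond order 0.13), Si4-C6 at 1.90 Å (0.82).

Si4 is the atom shared by both drawn bond changes. Where along the stretch does the transition state for that exchange lie? The transition state lies at 55% of the stretch of the path in which the bonds change.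

How far have the bonds come at that saddle point? Judged by how far the bond changes have come at the transition state, 64% on average (under 40% early, over 60% late), the transition state is late; the per cent of the stretch says where it lies on the way, which is another measure.

How high is the barrier, counted at each of two levels? The path itself carries a barrier of 34.3 kcal/mol in electronic energy above the minimum at the reactant end of the path at B3LYP-D3(BJ)/def2-SVP in the gas phase. Right beside it stands a barrier of 27.1 kcal/mol in electronic energy above the minimum at the reactant end of the path at ωB97M-V/def2-TZVP//B3LYP-D3(BJ)/def2-SVP in the gas phase.

Along the path the bonds change in one stage.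

Back to the two bonds at silicon, Si4-C6 and Si4-O8. Where do they stand at the close of the stretch, and how much of Si4-C6 remains? At 100% of the stretch of the path in which the bonds change the electronic energy at B3LYP-D3(BJ)/def2-SVP in the gas phase is 32.5 kcal/mol above the minimum at the reactant end of the path, with Si4-O8 at 1.75 Å (bond order 0.63), Si4-C6 at 2.43 Å (0.12). The calculation finds a 32.1 kcal/mol reaction energy in electronic energy between the minima at the two ends of the path at B3LYP-D3(BJ)/def2-SVP in the gas phase.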